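Let us put `C/[C:9](=[CH:1]\N)[C:6](=[O:5])[C:2](N)=O` on the board and read off what sits where. C9 carries a methyl group, the ketone carbon C6 and the double bond to C1. C1 holds one hydrogen and an amino group. C6 is double-bonded to O5 and single-bonded to C2, and C2 is the carbon of a primary amide group. Now we draw the product, `C[C:9](=[C:6]=[O:5])[CH:1](N)[C:2](N)=O`. There the amide carbon sits on C1, and C6 keeps only C9 and O5 as neighbours. So the carbamoyl group has to travel across the chain: C6-C2 breaks and C2-C1 forms. Along the way C9-C1 drops to a single bond and C6-C9 rises to a double bond, which leaves a ketene unit running from C9 through C6 to O5.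

At the saddle point, C1, C2, C6 and C9 form a ring of four atoms, with O5 hanging outside it on C6. With the labels in place the whole step reads `C/[C:9]([C:6](=[O:5])[C:2](N)=O)=[CH:1]\N>>C[C:9](=[C:6]=[O:5])[CH:1](N)[C:2](N)=O`.

How high is the climb for such a shift of a carbon group? And what does the answer look like when other levels are put on the same geometries? We need a convention for the energies at this point: what follows is electronic energy at B3LYP-D3(BJ)/def2-SVP in the gas phase wherever nothing else is named, with each barrier counted from the minimum at the reactant end of the path.

For the barriers we take B3LYP with and without its dispersion term, then the other levels in turn: on the geometries optimised at B3LYP-D3(BJ)/def2-SVP, the saddle point's and those of the minima on both sides, the barrier in electronic energy above the minimum at the reactant end of the path in the gas phase comes to 71.1 kcal/mol at B3LYP-D3(BJ)/def2-SVP, 71.6 kcal/mol at B3LYP/def2-SVP, 72.0 kcal/mol at M06-2X/def2-TZVP and 71.1 kcal/mol at ωB97M-V/def2-TZVP.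

The reaction energies get a paragraph of their own. The geometry's own level gives us a 21.9 kcal/mol reaction energy in electronic energy between the minima at the two ends of the path at B3LYP-D3(BJ)/def2-SVP in the gas phase. With the dispersion term left off we have a 22.6 kcal/mol reaction energy in electronic energy between the minima at the two ends of the path at B3LYP/def2-SVP//B3LYP-D3(BJ)/def2-SVP in the gas phase. Next we write down a 17.0 kcal/mol reaction energy in electronic energy between the minima at the two ends of the path at M06-2X/def2-TZVP//B3LYP-D3(BJ)/def2-SVP in the gas phase. The remaining entry on the board is a 16.8 kcal/mol reaction energy in electronic energy between the minima at the two ends of the path at ωB97M-V/def2-TZVP//B3LYP-D3(BJ)/def2-SVP in the gas phase.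

Now the shifts of the barrier, in the same order. For the dispersion term, at B3LYP-D3(BJ)/def2-SVP, in electronic energy, the D3(BJ) dispersion term moves the barrier, counted from the minimum at the reactant end of the path, by 0.6 kcal/mol, which counts as about the same. Then, in electronic energy in the gas phase, the change from B3LYP-D3(BJ)/def2-SVP to M06-2X/def2-TZVP//B3LYP-D3(BJ)/def2-SVP moves the barrier, counted from the minimum at the reactant end of the path, by 0.9 kcal/mol, which counts as about the same. And to finish, in electronic energy in the gas phase, the change from B3LYP-D3(BJ)/def2-SVP to ωB97M-V/def2-TZVP//B3LYP-D3(BJ)/def2-SVP moves the barrier, counted from the minimum at the reactant end of the path, by 0.0 kcal/mol, which counts as about the same.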